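In `c1cc([C:2]#[C:6][CH2:7][O:5][CH:9]=[CH2:3])co1>>c1cc([C:2]([CH2:3][CH:9]=[O:5])=[C:6]=[CH2:7])co1`, the bond to be made is C3-C2 and the bond to be broken is O5-C7. As drawn, from left to right, this step is a propargyl Claisen-type [3,3]-sigmatropic rearrangement to an allene.

The starting molecule `[CH2:3]=[CH:9][O:5][CH2:7][C:6]#[C:2]c1ccoc1` has a five-membered furan ring with one side chain. That chain starts at C2, the alkyne carbon bonded directly to the ring, and C2 is triple-bonded to C6. C6 is joined to the methylene carbon C7, and C7 is joined to the ether oxygen O5. On the far side of O5 stands C9, which bears one hydrogen and is double-bonded to the terminal methylene carbon C3. The atoms that have to join, C2 and C3, are therefore the two ends of this chain, and O5-C7 is the bond in its middle. At the saddle point the reacting atoms C2, C6, C7, O5, C9 and C3 form a ring of six atoms.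

Four further bonds change order as drawn. C9-O5 rises to a double bond, and C3-C9 drops to a single bond. C7-C6 rises to a double bond, and C6-C2 goes from triple to double. The product `[CH2:7]=[C:6]=[C:2]([CH2:3][CH:9]=[O:5])c1ccoc1` has two new groups: an aldehyde, with C9 as its carbon and O5 as its oxygen, and an allene running from C2 through C6 to the methylene end C7. C2 bears the furan ring and the new bond to C3, a methylene carbon that links C2 to the aldehyde. No hydrogen moves between atoms, and no bond of the furan ring changes.

Both barriers count from the reactant at its lowest located minimum, at B3LYP-D3(BJ)/def2-SVP in the gas phase, with geometries and harmonic frequencies of that level; in this class one molecule passes through the saddle point. The energy that vibrations keep at absolute zero, the zero-point energy, differs between starting point and saddle point: that difference is added. The barrier goes from 29.4 kcal/mol in electronic energy to 27.5 kcal/mol with zero-point energy: by -1.9 kcal/mol. Four in five of 177 counted reactions of the class show a correction from -2.0 kcal/mol to -1.1 kcal/mol, median -1.8 kcal/mol. For a further reaction of the class: its electronic barrier less 1.8 kcal/mol, margin 0.7 kcal/mol: enough in at least four of five counted reactions. For this reaction the median correction gives 27.6 kcal/mol, the computed barrier 27.5 kcal/mol: a gap of 0.1 kcal/mol, inside the margin.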